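A discussion of this single step has to begin with what was available before any calculation. The forecaster could see the structures, the bonds that change, the level, the medium and what was asked; it could see no number from the calculation. The step as drawn is `c1ccc(O/[C:9](=[CH:1]/[CH:8]=[CH2:6])[CH:7]=[CH2:4])cc1>>c1ccc(O[C:9]2=[CH:7][CH2:4][CH2:6][CH:8]=[CH:1]2)cc1`. As drawn, from left to right, this step is a 6 pi electrocyclic ring closure.

In the open chain, C9 carries the phenoxy group through its oxygen and is bonded to C1 and C7. From C1 the chain runs on through C8 to the methylene end C6, and from C7 it runs to the methylene end C4. C6-C4 forms as the new bond. C8-C1 and C9-C7 each rise to a double bond, and C6-C8, C1-C9 and C7-C4 each drop to a single bond. The product holds a six-membered carbon ring, and the phenoxy group stays on one of its alkene carbons.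

Three questions stand open from the drawing alone: how high the barrier is, how long the forming bond is at the transition state, and where that transition state lies on the path. The forecaster assumed a barrier for the bare parent hydrocarbon as its starting value. The forecaster reasoned that the oxygen on C9 would donate into the triene and would trim that value. The forecaster pictured C6 and C4 still well separated at the transition state while the pi system reorganized. The forecaster reasoned that this transition state would sit roughly midway in geometry between the wide reactant separation and the product bond, and that it would be central.

The calculation can now be taken up on the same three questions. The path runs in one stage. Energies are given in electronic energy at ωB97M-V/def2-TZVP//B3LYP-D3(BJ)/def2-SVP in the gas phase and a barrier is counted from the minimum at the reactant end of the path, unless something else is named. The step carries a reaction energy of -26.4 kcal/mol at ωB97M-V/def2-TZVP//B3LYP-D3(BJ)/def2-SVP in the gas phase, in electronic energy, between the minima at the two ends of the path. The closure itself has to pass a barrier of 23.3 kcal/mol at ωB97M-V/def2-TZVP//B3LYP-D3(BJ)/def2-SVP in the gas phase, in electronic energy, above the minimum at the reactant end of the path. The blind forecast of 28.0 kcal/mol for the barrier in electronic energy above the minimum at the reactant end of the path at ωB97M-V/def2-TZVP//B3LYP-D3(BJ)/def2-SVP in the gas phase turned out 4.7 kcal/mol too high.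

On the length of the bond between the two terminal carbons, the optimised structures have C6-C4 at 1.53 Å at the product end of the path and C6-C4 at 2.26 Å at the transition state. The forecast of 2.15 Å for C6-C4 turned out 0.11 Å too short, which counts as a hit.

By bond order is meant the Wiberg bond order in the IAO basis, by charge the IAO charge, at B3LYP-D3(BJ)/def2-SVP. The terminal carbons come next, with a charge of -0.29 e on C6 at the reactant end of the path beside a charge of -0.28 e on C6 at the transition state. The other terminus shows a charge of -0.26 e on C4 at the reactant end of the path beside a charge of -0.26 e on C4 at the transition state. Along the ring being made, the calculation has C6-C4 with a bond order of 0.43, and C6-C4 has made 42% of its change in bond order. Among the bonds drawn double in the reactant, the optimised structure shows C6-C8 with a bond order of 1.47, C1-C9 with a bond order of 1.36 and C7-C4 with a bond order of 1.48. Among those drawn single in the reactant, it shows C8-C1 with a bond order of 1.45 and C9-C7 with a bond order of 1.38. As to the position of the transition state on the path, the blind forecast that the transition state would be central holds: this is a central transition state.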